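Bonds to make in `C[c:3]1[n:8][cH:7][cH:5][n:11][n:2]1.C[CH:9]=[CH2:1]>>C[C@@:3]12[N:8]=[CH:7][C@@H:5]([N:11]=[N:2]1)[C@H:9](C)[CH2:1]2`: C3-C1 and C5-C9. As drawn, from left to right, this step is a Diels-Alder reaction of an azine with an alkene.

Left side: the azine `C[c:3]1[n:8][cH:7][cH:5][n:11][n:2]1` is a methyltriazine, a six-membered ring of three nitrogens and three carbons. Its ring runs C3, N8, C7, C5, N11, N2 and back to C3. The alkene `[CH2:1]=[CH:9]C` is propene, with C9 and C1 as its double-bond carbons. At the reacting atoms: C3 carries the ring's methyl group, C5 carries one hydrogen, C9 carries propene's methyl group and one hydrogen, and C1 is the methylene end.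

Right side: `C[C@@H:9]1[CH2:1][C@:3]2(C)[N:8]=[CH:7][C@H:5]1[N:11]=[N:2]2` is one bicyclic molecule with C3 and C5 as bridgeheads. Three bridges link them: N8-C7, N2-N11 and C9-C1. In it, C3 is bonded to its methyl carbon, N2, N8 and C1; C5 is bonded to its hydrogen, N11, C7 and C9.

Nothing breaks as drawn; the losses are in bond order. C1-C9 drops to a single bond, and so do the ring bonds C3-N2, N11-C5, C3-N8 and C7-C5. N2-N11 rises to a double bond, and N8-C7 rises to a double bond.

By reaction energy is meant the difference between the separate, relaxed molecules of the two sides; the geometries come from B3LYP-D3(BJ)/def2-SVP and stay the same at both levels; the comparison is of electronic energies in the gas phase. This step's reaction energy reads -14.8 kcal/mol at B3LYP-D3(BJ)/def2-SVP and -9.7 kcal/mol at B3LYP-D3(BJ)/def2-TZVP; that is a shift of +5.1 kcal/mol. Among the 586 steps counted for this class, the shift has a median of +6.0 kcal/mol, eight of ten from +5.1 kcal/mol to +7.5 kcal/mol; this step is among those counted and lies at the lower end of that span. As to a further step of the class, add 6.0 kcal/mol to the value at B3LYP-D3(BJ)/def2-SVP, and the result estimates that step's reaction energy at B3LYP-D3(BJ)/def2-TZVP; 1.5 kcal/mol is the margin, that span's farthest reach from its median; the margin tells how well the one level can stand in for the other in this class, not how accurate either is. Worked on this step, -14.8 kcal/mol plus 6.0 kcal/mol makes -8.8 kcal/mol, against -9.7 kcal/mol at B3LYP-D3(BJ)/def2-TZVP, a gap of 0.9 kcal/mol, inside the margin. With the geometries unchanged, a better level, ωB97M-V/def2-TZVP, gives this step a reaction energy of -18.9 kcal/mol.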